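`CCOC(=O)[C@H:7]1[CH:4]=[N:1][CH2:8]1>>CCOC(=O)/[CH:7]=[CH:4]\[N:1]=[CH2:8]` and `C[Si](C)(C)[C@@H:7]1[CH:4]=[N:1][CH2:8]1>>C[Si](C)(C)/[CH:7]=[CH:4]\[N:1]=[CH2:8]`

Taken from left to right as drawn, the one reaction is a four-electron ring opening of a 1-azetine and so is the other.

One change separates the two: the ethoxycarbonyl member has an ethoxycarbonyl group on C7, and the trimethylsilyl member has a trimethylsilyl group there. Left-hand side, in each member: a four-membered ring of N1, C4, C7 and C8, with a double bond between C4 and N1. Right-hand side, in each member: an open chain running C7, C4, N1, C8, with C8 as a methylene end. Bond changes, the same for both members: C7-C8 is lost, and that opens the ring. The right-hand side has no link between atoms that are unlinked on the left. C7-C4 rises to a double bond, N1-C8 rises to a double bond, and C4-N1 drops to a single bond. On both sides the changed group stands directly on C7, an atom whose bonds change: a ring carbon on the left, the end carbon of the chain on the right.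

The structures of reactants and products were optimised once, at B3LYP-D3(BJ)/def2-SVP, and both levels use them; gas phase and electronic energy are common to the four reaction energies; either member's reaction energy is a difference between the reactant and the product, each at its lowest located minimum: right-hand side less left-hand side; a difference of 1.0 kcal/mol or less is too close to call; above that, the lower reaction energy is the more negative or less positive one.

At B3LYP/def2-SVP the reaction energy of the ethoxycarbonyl member is -9.8 kcal/mol and that of the trimethylsilyl member -11.1 kcal/mol; the trimethylsilyl member's reaction energy is the lower of the two, by 1.3 kcal/mol.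

For the reaction energy at B3LYP-D3(BJ)/def2-SVP the calculation returns -10.1 kcal/mol for the ethoxycarbonyl member and -10.6 kcal/mol for the trimethylsilyl member; the two differ by 0.5 kcal/mol: too close to call.

The trimethylsilyl member's reaction energy less the ethoxycarbonyl member's equals the energy of an exchange on paper, in which the trimethylsilyl member's reaction runs forwards and the ethoxycarbonyl member's backwards.

Putting B3LYP-D3(BJ)/def2-SVP in place of B3LYP/def2-SVP shifts the ethoxycarbonyl member's reaction energy by -0.3 kcal/mol and the trimethylsilyl member's by +0.5 kcal/mol; the difference reads -1.3 kcal/mol at B3LYP/def2-SVP and -0.5 kcal/mol at B3LYP-D3(BJ)/def2-SVP and so changes by 0.8 kcal/mol.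

From 336 reactions of this class 399 pairs were formed and counted: by size, reaction energies shift by 1.0 kcal/mol in the median and differences change by 0.3 kcal/mol; eight in ten differences change by no more than 0.7 kcal/mol; for the 312 pairs that can be ranked at B3LYP/def2-SVP, the ranking at B3LYP-D3(BJ)/def2-SVP is the same in 297, reversed in 1 and too close to call in 14; this pair was itself counted.

Given a further pair from this class, carry the difference at B3LYP/def2-SVP over unchanged; eight times out of ten the difference at B3LYP-D3(BJ)/def2-SVP lies within 0.7 kcal/mol of that; of the 312 ranked pairs the ranking survives in 297; one reaction energy alone shifts by 1.0 kcal/mol in the median, at least double the 0.3 kcal/mol of a difference; whether either level is right in itself, these counts do not say.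

The rule, applied to this pair, misses by 0.8 kcal/mol, outside the 0.7 kcal/mol allowed; the ranking that can be given at B3LYP/def2-SVP, with the trimethylsilyl member lower, is too close to call at B3LYP-D3(BJ)/def2-SVP.

How often such an estimate holds was counted on some computed cases of the class; for further cases it may hold less often.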